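`CO[B:1](OC)[CH2:6][CH:2]=[CH2:8].FC(F)[CH:4]=[O:7]`

The bonds of this step change in a ring of six reacting atoms at the saddle point: B1, O7, C4, C8, C2 and C6, closed into a boat. As drawn, from left to right, this step is an allylboration of an aldehyde. In `[CH2:8]=[CH:2][CH2:6][B:1](OC)OC` the boron atom B1 carries two methoxy groups and the allyl chain, bound through C6, with C2 and C8 joined by the double bond at the end of that chain. In `[O:7]=[CH:4]C(F)F` the carbonyl carbon C4 carries the difluoromethyl group and a hydrogen, and its double bond runs to O7. In this step C8-C4 forms and B1-O7 forms, while C6-B1 breaks. C2-C6 rises to a double bond, C8-C2 drops to a single bond, and O7-C4 drops to a single bond. The allyl chain arrives in `[CH2:6]=[CH:2][CH2:8][C@H:4]([O:7][B:1](OC)OC)C(F)F` bound to C4 through its other end, with B1 on O7 and the new double bond between C2 and C6.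

Those structures name the bonds and leave the energies open. The saddle point and the minima on both sides were optimised at B3LYP-D3(BJ)/def2-SVP in the gas phase, and every other level named below is a single point on those geometries. How high is the barrier at the level of the geometries, what is the energy of the whole change, what does the dispersion term do, and how far does the barrier differ from level to level? What follows is electronic energy at B3LYP-D3(BJ)/def2-SVP in the gas phase wherever nothing else is named, with each barrier counted from the separated molecules.

For the step as drawn, the calculation yields a barrier in electronic energy above the separated molecules at B3LYP-D3(BJ)/def2-SVP in the gas phase that comes to 2.3 kcal/mol. The whole step carries a -54.3 kcal/mol reaction energy in electronic energy between the separate, relaxed molecules of the two sides at B3LYP-D3(BJ)/def2-SVP in the gas phase. What does the dispersion term do to the barrier here? At B3LYP-D3(BJ)/def2-SVP, in electronic energy, the D3(BJ) dispersion term lowers the barrier, counted from the separated molecules, by 7.9 kcal/mol.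

The single points come next. Two of them carry the functional name of the geometries' level and differ from each other in basis set; the third carries another functional and another basis set. The single point that shares the basis set of the geometries yields a barrier in electronic energy above the separated molecules at B3LYP/def2-SVP//B3LYP-D3(BJ)/def2-SVP in the gas phase that comes to 10.3 kcal/mol. Over the whole step, that single point assigns a -49.5 kcal/mol reaction energy in electronic energy between the separate, relaxed molecules of the two sides at B3LYP/def2-SVP//B3LYP-D3(BJ)/def2-SVP in the gas phase.

A change of basis set leads to a barrier in electronic energy above the separated molecules at B3LYP/6-31G(d)//B3LYP-D3(BJ)/def2-SVP in the gas phase that comes to 11.4 kcal/mol. Set against B3LYP-D3(BJ)/def2-SVP, B3LYP/6-31G(d)//B3LYP-D3(BJ)/def2-SVP raises the barrier, counted from the separated molecules, by 9.0 kcal/mol, both in electronic energy in the gas phase. The same single point assigns the whole step a -48.2 kcal/mol reaction energy in electronic energy between the separate, relaxed molecules of the two sides at B3LYP/6-31G(d)//B3LYP-D3(BJ)/def2-SVP in the gas phase.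

With another functional and another basis set, the calculation arrives at a barrier in electronic energy above the separated molecules at M06-2X/def2-TZVP//B3LYP-D3(BJ)/def2-SVP in the gas phase that comes to 7.4 kcal/mol. Set against B3LYP-D3(BJ)/def2-SVP, M06-2X/def2-TZVP//B3LYP-D3(BJ)/def2-SVP raises the barrier, counted from the separated molecules, by 5.1 kcal/mol, both in electronic energy in the gas phase. Over the whole step, that single point assigns a -54.8 kcal/mol reaction energy in electronic energy between the separate, relaxed molecules of the two sides at M06-2X/def2-TZVP//B3LYP-D3(BJ)/def2-SVP in the gas phase.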